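How close does the carbonyl oxygen have to come to the far end of this chain at the top of the barrier?

The reaction as drawn is `C[C:6](=[O:1])[N-:9][N+:2]#[C:5]C(F)F>>C[c:6]1[o:1][c:5](C(F)F)[n:2][n:9]1`. As drawn, from left to right, this step is a ring closure of an N-acyl nitrile imine to a 1,3,4-oxadiazole.

I read the left side atom by atom. C6 carries a methyl group and a double bond to O1. C6 is also bonded to N9, which has a formal negative charge. N9 is bonded to N2, which has a formal positive charge and a triple bond to C5. C5 carries the difluoromethyl group. That makes a chain of five atoms, with O1 at one end and C5 at the other. The product has a five-membered ring, so the two ends must meet.

Now the bonds. One bond forms: C5-O1. C6-O1 drops to a single bond. N9-C6 rises to a double bond. C5-N2 drops to a double bond.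

I keep three questions open. How far has the new bond come at the saddle point? Do the bonds along the chain move with it? Does O1 give up charge as it meets C5?

I take the path as a whole. The path runs in one stage. Next I go to the saddle point. The optimised structure has C5-O1 measuring 2.32 Å at the transition state, against C5-O1 measuring 1.36 Å at the product end of the path.

I need a scale for the bonds. By bond order is meant the Wiberg bond order in the IAO basis, by charge the IAO charge, at B3LYP-D3(BJ)/def2-SVP. For the new bond I find a C5-O1 bond order of 0.21 at the transition state, and C5-O1 has covered 15% of the way to its product bond order. Along the chain, the calculation has a C5-N2 bond order of 2.24, a C6-O1 bond order of 1.67 and an N9-C6 bond order of 1.17. Where does that place the saddle point on the path? The saddle point is early.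

Now the charges on the two atoms that meet. I start with -0.44 e on O1 at the reactant end of the path and 0.00 e on C5. At the top I read -0.44 e on O1 at the transition state and 0.11 e on C5.

How high is the climb? Unless something else is named, an energy here is a free energy (low modes after Grimme, 1 atm) at PBE0-D3(BJ)/def2-TZVP on geometries from B3LYP-D3(BJ)/def2-SVP in the gas phase, and a barrier is counted from the minimum at the reactant end of the path. The climb comes out as a 6.6 kcal/mol barrier in free energy (low modes after Grimme, 1 atm) above the minimum at the reactant end of the path at PBE0-D3(BJ)/def2-TZVP//B3LYP-D3(BJ)/def2-SVP in the gas phase.

Does a polar continuum change that picture? Going from the gas phase to a conductor-like polarizable continuum model of acetonitrile at B3LYP-D3(BJ)/def2-SVP, in electronic energy, moves the barrier, counted from the reactant at its lowest located minimum, by 0.8 kcal/mol, which counts as about the same.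

One question is left: where does the step end? The ring closes with a reaction energy in free energy (low modes after Grimme, 1 atm) between the minima at the two ends of the path at PBE0-D3(BJ)/def2-TZVP//B3LYP-D3(BJ)/def2-SVP in the gas phase that comes to -37.5 kcal/mol.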